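Question: for the reaction `N[CH:1]=[O:2].CC[CH:8](C)[NH2:6]>>N[CH2:1][OH:2].[H]/[N:6]=[C:8](/C)CC`, which bonds change, how far has each come at the saddle point, and how high is the barrier?

The structures come first. In `N[CH:1]=[O:2]` the carbon C1 carries an amino group, one hydrogen and the doubly bonded oxygen O2. In `CC[CH:8](C)[NH2:6]` the carbon C8 carries a methyl group, an ethyl group, the hydrogen H8 and the nitrogen N6, and N6 carries H6 and one further hydrogen. Comparing the two sides, C1-H8 forms and O2-H6 forms, while H8-C8 breaks and H6-N6 breaks. C8-N6 rises to a double bond, and C1-O2 drops to a single bond. The products are `N[CH2:1][OH:2]` and `[H]/[N:6]=[C:8](/C)CC`. The reacting atoms C1, O2, H6, N6, C8 and H8 form a ring of six atoms at the transition state.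

From the structures alone, the forecaster reasoned that C1 should be a poor acceptor for H8, since the neighbouring amino group would feed electron density into the carbonyl group. The forecaster expected this, along with an energetically unfavourable reaction, to push the barrier up. The forecaster thought that the alkyl groups and the nitrogen on C8 would help H8 to leave. It reasoned that H8 should sit closer to C1 than to C8 at the saddle point. Judging each of its guessed lengths against a normal carbon-hydrogen bond, the forecaster concluded that the breaking of H8-C8 would be slightly further along than the forming of C1-H8.

The saddle point and the energies are the RGD1 data set's: electronic energies at B3LYP-D3/TZVP in the gas phase, each side as the set optimised it, each molecule on its own. The set assigned the saddle point to this reaction with a trained classifier and reports no path followed from it at a DFT level. Bond orders (Wiberg, IAO basis) and IAO charges are ours, at B3LYP-D3(BJ)/def2-SVP on the set's geometries.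

The optimised saddle point has C1-H8 at 1.22 Å and O2-H6 at 1.44 Å and H8-C8 at 1.62 Å and H6-N6 at 1.12 Å at the transition state. For the new bond to C1, the forecast of 1.25 Å for C1-H8 is 0.03 Å longer than the calculated value and counts as a hit. On the bond that C8 gives up: the forecast of 1.50 Å for H8-C8 is 0.12 Å shorter than the calculated value and counts as a hit. How far has each hydrogen transfer come? In bond order terms, C1-H8 stands at 71% of its change in bond order, and H8-C8 stands at 74% of its change in bond order. The blind forecast that H8-C8 would be further along than C1-H8 at the transition state does not hold: at the transition state, H8-C8 and C1-H8 are about equally far along. For the hydrogen between N6 and O2, H6-N6 stands at 31% of its change in bond order at the transition state, and O2-H6 stands at 29% of its change in bond order. Between the two transfers, at the transition state, C1-H8 is further along than O2-H6, and at the transition state, H8-C8 is further along than H6-N6. The spread among the four bonds is expressed by a synchronicity of 0.72 at the transition state. As for the place of the saddle point between the two sides, the transition state is central.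

Now the energies. The calculation finds a 41.7 kcal/mol barrier above the separate reactants. Set against that number, the blind forecast of 40.0 kcal/mol for the barrier lies 1.7 kcal/mol under the calculated value and counts as a hit. The two sides differ by a 19.9 kcal/mol reaction energy. The way back has a 21.8 kcal/mol reverse barrier above the separate products.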